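The bonds that change in `N#CC[C@:5]1(c2ccccc2)[CH2:8][C:6](=O)[O:3]1>>N#CC[C:5](c1ccccc1)=[CH2:8].O=[C:6]=[O:3]` are C8-C6 and C5-O3, which break, and C8-C5 and O3-C6, which rise to double bonds. No bond forms between atoms that were apart: every bond on that list already exists in the starting ring.

I read the left side as a four-membered lactone. The ring runs C5, C8, C6, O3 and back to C5. C5 carries four different groups: O3, C8, a phenyl ring and a cyanomethyl arm. It is the one stereocentre as drawn. C8 is a plain ring methylene, C6 is the carbonyl carbon of the lactone, and O3 is the ring oxygen that joins C6 to C5.

Now the right side. C5 and C8 are the two ends of a terminal alkene, with C8 as the methylene end and both the phenyl ring and the cyanomethyl arm on C5. C5 has three neighbours there, so the stereocentre is gone. C6 and O3 leave as carbon dioxide, and the carbonyl oxygen stays on C6 all the way.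

So one molecule goes in and two come out, cut along two opposite sides of the ring as drawn. The two remaining sides become the new double bonds. The phenyl ring, the cyano group and the methylene next to the cyano group stand outside the list of changing bonds. No hydrogen shifts, nothing is added from outside, and neither side of the arrow carries a formal charge.

The practical question for a chemist holding this lactone is what it costs to pull the ring apart. How high is the pass from the lactone to the alkene and carbon dioxide?

Each number in a solvent rests on single points at the gas-phase geometries, in electronic energy at B3LYP-D3(BJ)/def2-SVP, and is set against the gas phase; the barrier is counted from the minimum at the reactant end of the path; up to 0.5 kcal/mol counts as about the same. In the calculation, splitting this ring into the alkene and carbon dioxide has a barrier of 33.1 kcal/mol in the gas phase. With the conductor-like model, acetonitrile lowers the barrier by 5.4 kcal/mol; toluene lowers it by 2.8 kcal/mol. With SMD, acetonitrile lowers the barrier by 4.8 kcal/mol; toluene lowers it by 2.4 kcal/mol. The two continuum models part most for acetonitrile: SMD gives a barrier 0.6 kcal/mol higher than the conductor-like model. The charges are IAO charges. The labelled atoms are the four ring atoms C5, C8, C6 and O3 as drawn: at them C8-C6 and C5-O3 break, and C8-C5 and O3-C6 rise to double bonds. The labelled atoms bear 0.23 e more charge, whatever its sign, at the transition state than at the reactant end of the path. In every 100 steps computed alike whose labelled atoms bear over 0.10 e more charge, signs aside, at the transition state, acetonitrile in the conductor-like model lowers the barrier in 71, raises it in 9 and leaves it about the same in 20: this step belongs to the 71 with the lower barrier; in SMD acetonitrile lowers this step's barrier. On the same geometries the more reliable ωB97M-V/def2-TZVP gives this step a gas-phase barrier of 40.3 kcal/mol.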